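Here is what we have on the board: `CC(C)[N:3]=[N+:8]=[N-:1].COC[C:4](C)=[CH2:5]>>COC[C@:4]1(C)[N:1]=[N:8][N:3](C(C)C)[CH2:5]1`. Start with the azide. N3 carries the isopropyl group, N8 stands in the middle of the chain of three nitrogens with the formal positive charge, and N1 at the far end has the formal negative charge and carries no group at all. Now the alkene. C5 is a methylene end, with two hydrogens on it. C4, its neighbour across the double bond, carries a methyl group and a methoxymethyl group, so all the substitution of the alkene sits on C4.

The step drawn here, read from left to right, is a 1,3-dipolar cycloaddition of an azide to an alkene.

Let us read the product against the two reactants. N3 is now joined to C5, and N1 is now joined to C4. Two bonds form, N3-C5 and N1-C4. C5-C4 drops to a single bond. N3-N8 drops to a single bond as well. The product holds a five-membered ring made of C4, N1, N8, N3 and C5, with the isopropyl group still on N3, and C4 now bears N1, C5, the methyl group and the methoxymethyl group. In that ring C5 lies between N3 and C4, and N8 lies between N1 and N3.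

We want two things from the path: where the transition state lies, and how high it stands. Two conventions come first. Energies are given in electronic energy at B3LYP-D3(BJ)/def2-SVP in the gas phase and a barrier is counted from the complex of the two partners, unless something else is named. Bond orders are Wiberg bond orders in the IAO basis.

Along the path the bonds change in one stage. We keep our eyes on N3 and C5, and on N1 and C4.

Where on the path does the transition state lie? The transition state lies at 44% of the stretch of the path in which the bonds change. How do N3-C5 and N1-C4 stand there? At 44% of the stretch of the path in which the bonds change, the electronic energy at B3LYP-D3(BJ)/def2-SVP in the gas phase is 19.0 kcal/mol above the complex of the two partners, with N3-C5 at 2.14 Å (bond order 0.34), N1-C4 at 2.17 Å (0.33). And how far have the bond changes come at that point? Judged by how far the bond changes have come at the transition state, 34% on average (under 40% early, over 60% late), the transition state is early; the per cent of the stretch says where it lies on the way, which is another measure.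

How high is the barrier? The calculation finds a barrier of 19.0 kcal/mol in electronic energy above the complex of the two partners at B3LYP-D3(BJ)/def2-SVP in the gas phase. Beside it stands a barrier of 23.9 kcal/mol in electronic energy above the complex of the two partners at ωB97M-V/def2-TZVP//B3LYP-D3(BJ)/def2-SVP in the gas phase.

Now we turn back to N3-C5 and N1-C4, the pair of new bonds. At 98% of the stretch of the path in which the bonds change, the electronic energy at B3LYP-D3(BJ)/def2-SVP in the gas phase is 11.9 kcal/mol below the complex of the two partners, with N3-C5 at 1.57 Å (bond order 0.92), N1-C4 at 1.60 Å (0.90). At 98% of that stretch the path is not yet at its end: the energy there lies 10.7 kcal/mol above the minimum at the product end of the path. For the whole step we compute a reaction energy that comes to -22.6 kcal/mol in electronic energy between the minima at the two ends of the path at B3LYP-D3(BJ)/def2-SVP in the gas phase.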